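The ring of reacting atoms at the saddle point of `[H]/[N:8]=[CH:9]/[CH:1]=[C:6](/C)O.O[CH3:7]>>C[C:6](O)(/[CH:1]=[CH:9]\[NH2:8])[CH2:7]O` has six members: C1, C6, C7, H7, N8 and C9. What has to be known about it? To begin with, what the drawings demand. Two bonds form, C6-C7 and N8-H7, and one breaks, C7-H7. N8-C9 drops to a single bond, C1-C9 rises to a double bond, and C6-C1 drops to a single bond. H7 passes from C7 to N8, which leaves an amino group on C9. C6 keeps its methyl group and its hydroxyl group, and C7 keeps its own hydroxyl group.

A barrier belongs to a level. Where, then, do the structures come from? The saddle point and the minima on both sides were optimised at B3LYP-D3(BJ)/def2-SVP, and every other level named below is a single point on those geometries. How high does the saddle point lie above the separated molecules, and how far does that number differ from level to level?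

What follows is electronic energy at B3LYP-D3(BJ)/def2-SVP in the gas phase wherever nothing else is named, with each barrier counted from the separated molecules. The calculation gives this step a barrier of 52.5 kcal/mol in electronic energy above the separated molecules at B3LYP-D3(BJ)/def2-SVP in the gas phase.

What remains of that number once the dispersion term is taken out of the energy? Single points on those geometries yield a barrier of 58.4 kcal/mol in electronic energy above the separated molecules at B3LYP/def2-SVP//B3LYP-D3(BJ)/def2-SVP in the gas phase. At B3LYP-D3(BJ)/def2-SVP, in electronic energy, the D3(BJ) dispersion term lowers the barrier, counted from the separated molecules, by 5.9 kcal/mol.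

And what does a level with another functional and another basis set make of this saddle point? Single points on the same geometries bring a barrier of 58.9 kcal/mol in electronic energy above the separated molecules at M06-2X/def2-TZVP//B3LYP-D3(BJ)/def2-SVP in the gas phase. In electronic energy in the gas phase, the change from B3LYP-D3(BJ)/def2-SVP to M06-2X/def2-TZVP//B3LYP-D3(BJ)/def2-SVP raises the barrier, counted from the separated molecules, by 6.4 kcal/mol.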